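`CC(=O)[C:8](C)=[N+:4]=[N-:3].c1coc([C:1]#[CH:2])n1`

Two bonds have to be made: C8-C2 and N3-C1. Nothing has to be broken outright, but C8-N4 drops to a single bond, and the triple bond C2-C1 ends up as a double bond. Here is the reaction as drawn: `CC(=O)[C:8](C)=[N+:4]=[N-:3].c1coc([C:1]#[CH:2])n1>>CC(=O)[C@@:8]1(C)[N:4]=[N:3][C:1](c2ncco2)=[CH:2]1`.

As drawn, from left to right, this step is a 1,3-dipolar cycloaddition of a diazo compound to an alkyne.

Take the left-hand partner. C8 carries a methyl group and an acetyl group and is double-bonded to N4, which is joined in turn to the terminal N3. N4 has the formal plus charge and N3 the formal minus charge. The other partner is a terminal alkyne: C2 bears the hydrogen, and C1 bears an oxazole ring, joined through the ring carbon between its oxygen and its nitrogen.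

Now the right-hand side. C8, N4, N3, C1 and C2 stand in a five-membered ring, with a double bond between N4 and N3 and another between C1 and C2. C8 now holds four different groups: the methyl group, the acetyl group, N4 and C2. The oxazole ring stays on C1 as drawn, and the acetyl group stays on C8.

In the calculated transition state the acetyl group on C8 is s-trans: its oxygen lies on the side of its bond to C8 away from the double bond C8-N4.

The drawing leaves open how high the climb is and where on the path its top stands. The setting, unless another is named: electronic energy, B3LYP-D3(BJ)/def2-SVP, the gas phase, with a barrier measured from the complex of the two partners. By bond order is meant the Wiberg bond order in the IAO basis, by charge the IAO charge.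

The atoms to watch are C8 with C2, and N3 with C1. 4% into the stretch of the path in which the bonds change, the electronic energy at B3LYP-D3(BJ)/def2-SVP in the gas phase stands at 13.6 kcal/mol above the complex of the two partners; C8-C2 is 2.51 Å long (bond order 0.08), N3-C1 is 2.63 Å long (0.05).

Where does the transition state lie? The transition state comes at 32% of the stretch of the path in which the bonds change.

How high does it stand? The calculation finds a barrier of 20.7 kcal/mol at B3LYP-D3(BJ)/def2-SVP in the gas phase, in electronic energy, above the complex of the two partners. Beside it stands a barrier of 21.3 kcal/mol at ωB97M-V/def2-TZVP//B3LYP-D3(BJ)/def2-SVP in the gas phase, in electronic energy, above the complex of the two partners.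

How far have the two new bonds come at that top? At the transition state the two forming bonds stand, on average, at 27% of their change in bond order; under 40% counts as early and over 60% as late, so it is early; the per cent of the stretch measures something else, the place on the way. The path has a single stage.

Next, read C8-C2 and N3-C1 once more. 52% into the stretch of the path in which the bonds change, the electronic energy at B3LYP-D3(BJ)/def2-SVP in the gas phase stands at 12.8 kcal/mol above the complex of the two partners; C8-C2 is 1.89 Å long (bond order 0.67), N3-C1 is 2.15 Å long (0.49). At 52% of that stretch the path is not yet at its end: the energy there lies 52.1 kcal/mol above the minimum at the product end of the path. The whole step carries a -39.3 kcal/mol reaction energy at B3LYP-D3(BJ)/def2-SVP in the gas phase, in electronic energy, between the minima at the two ends of the path.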